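`C[c:1]1[n:3][n:8](-c2ccc(Cl)cc2)[c:6](=O)[o:5]1>>C[C:1]#[N+:3][N-:8]c1ccc(Cl)cc1.O=[C:6]=[O:5]`

`C[c:1]1[n:3][n:8](-c2ccccc2Cl)[c:6](=O)[o:5]1>>C[C:1]#[N+:3][N-:8]c1ccccc1Cl.O=[C:6]=[O:5]`

The two reactions shown share their class: either one, taken from left to right as drawn, is a loss of carbon dioxide from a 1,3,4-oxadiazol-2(3H)-one to a nitrile imine.

Same in both, note to self: the 4-chlorophenyl member and the 2-chlorophenyl member each start from one molecule, a five-membered ring running C1, N3, N8, C6, O5 and back to C1. C1 carries the methyl group, C6 the carbonyl oxygen outside the ring, N8 the chlorophenyl group. The right-hand side of each holds two molecules. One is carbon dioxide, made of C6, O5 and that carbonyl oxygen. The other is an open chain: C1 with its methyl group, then N3 with a formal plus, then N8 with a formal minus and its chlorophenyl group.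

Bonds: C1-O5 and N8-C6 break, and the ring is gone. The right-hand side joins no pair of atoms that was unbonded on the left. What it has new is bond multiplicity: C1-N3, drawn double in the ring, is a triple bond there, and C6-O5 rises to a double bond.

The one change between members is the place of the chlorine on the phenyl ring. That ring stands directly on N8, an atom whose bonds change, on both sides. In the 4-chlorophenyl member the chlorine is on the ring carbon opposite the one bonded to N8; in the 2-chlorophenyl member it is on the ring carbon next to that one. Either way it is further off, neither on an atom whose bonds change nor on a neighbour of one.

The four numbers rest on the structures optimised at B3LYP-D3(BJ)/def2-SVP; both reaction energies are defined alike: the difference between the separate, relaxed molecules of the two sides, with the left-hand side subtracted; the four reaction energies are electronic energies, computed for the gas phase; lower means more negative or less positive, and a lower member is named only where the two differ by more than 1.0 kcal/mol.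

At B3LYP-D3(BJ)/def2-SVP the reaction energy of the 4-chlorophenyl member is 44.4 kcal/mol and that of the 2-chlorophenyl member 40.8 kcal/mol, so that the 2-chlorophenyl member lies 3.6 kcal/mol lower.

Taken at ωB97M-V/def2-TZVP, the reaction energy is 48.9 kcal/mol in the 4-chlorophenyl member's case and 46.0 kcal/mol in the 2-chlorophenyl member's: the 2-chlorophenyl member is lower in reaction energy by 2.9 kcal/mol.

The difference, the 2-chlorophenyl member's reaction energy less the 4-chlorophenyl member's, is itself a reaction energy: that of a formal exchange, the 2-chlorophenyl member's reaction run forwards and the 4-chlorophenyl member's run backwards.

The shifts from B3LYP-D3(BJ)/def2-SVP to ωB97M-V/def2-TZVP are +4.5 kcal/mol (the 4-chlorophenyl member) and +5.2 kcal/mol (the 2-chlorophenyl member); that takes the difference from -3.6 kcal/mol to -2.9 kcal/mol: a change of 0.7 kcal/mol.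

Within the class (86 counted pairs from 41 reactions), the median sizes are 4.2 kcal/mol for the shift of a reaction energy and 0.2 kcal/mol for the change of a difference; in eight pairs out of ten the change stays at 0.6 kcal/mol or less; a lower member is named at B3LYP-D3(BJ)/def2-SVP in 49 pairs; at ωB97M-V/def2-TZVP that member stays lower in 49, gives way in none, and the call is too close in none; this pair is part of that count.

Looking ahead to the next pair of this class, take the difference as it stands at B3LYP-D3(BJ)/def2-SVP and use that value at ωB97M-V/def2-TZVP: eight pairs out of ten stay within 0.6 kcal/mol; in 49 of the 49 ranked pairs the lower member stays the same; single reaction energies are shifted at least twice as much, 4.2 kcal/mol against 0.2 kcal/mol in the median; the 0.6 kcal/mol reflects how the differences scatter, not how accurate either level is.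

Held against that rule, this pair's difference changes by 0.7 kcal/mol, outside the rule's 0.6 kcal/mol; and the 2-chlorophenyl member keeps the lower reaction energy from B3LYP-D3(BJ)/def2-SVP to ωB97M-V/def2-TZVP.

How often such an estimate holds was counted on some computed cases of the class; for further cases it may hold less often.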